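Look at the step on the board: `[cH:5]1[cH:6][n:8][n:4][cH:10][n:11]1.C[Se][CH:3]=[CH2:7]>>C[Se][C@H:3]1[C@@H:10]2[N:4]=[N:8][C@@H:6]([CH:5]=[N:11]2)[CH2:7]1`.

The forecaster reasoned that the six-membered ring would act as the diene through C10 and C6. It reasoned that the alkene would answer as the dienophile through C3 and C7. The step drawn here, read from left to right, is a Diels-Alder reaction of an azine with an alkene. To fix the names, partner A is `[cH:5]1[cH:6][n:8][n:4][cH:10][n:11]1`, which bears N4, C5, C6, N8, C10 and N11, and partner B is `[CH2:7]=[CH:3][Se]C`, which bears C3 and C7. Read the labels and you see that C6-C7 and C10-C3 form in the same step.

What would you ask next? You would ask how tight each contact is at the saddle point. The forecaster reasoned that three ring nitrogens would leave partner A electron-poor. It reasoned that the selenium lone pair would push density onto C7 and leave partner B electron-rich. It concluded that C7 should make the tighter contact, the one to C6. The forecaster judged that C10 would be the most electron-poor carbon of the diene. It reasoned that C3 could carry positive character through the selenium. It expected the C10-C3 contact to stay the longer of the two at the saddle point.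

And the climb? The forecaster reasoned that disturbing the ring would cost energy. It judged that the match between the partners should ease that cost, and that the weakly bound complex should add little to the count. Where on the path should the saddle point lie? The forecaster pictured it in the central region, where the forming bonds would stand partway.

Now to the calculation. The path has a single stage. Start with the contact at C6. The optimised saddle point has a C6-C7 distance of 2.04 Å at the transition state. The forecast of 2.15 Å for C6-C7 came out 0.11 Å too long, which counts as a hit. Next, the contact at C10: the same structure shows a C10-C3 distance of 2.22 Å. The forecast of 2.45 Å for C10-C3 came out 0.23 Å too long. In the product you then find a C6-C7 distance of 1.56 Å at the product end of the path and a C10-C3 distance of 1.56 Å.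

How far have the two new bonds come? The bond orders are of Wiberg's kind, in the IAO basis and the charges are IAO charges, at B3LYP-D3(BJ)/def2-SVP. At the saddle point they carry a bond order of 0.46 for C6-C7 at the transition state and a bond order of 0.35 for C10-C3. C6-C7 stands at 48% of its change in bond order, and C10-C3 stands at 37% of its change in bond order. What about the rest of the frame? As drawn, N8-N4 and C5-N11 rise to double bonds in the product, while C6-N8, N4-C10, C5-C6, C10-N11 and C7-C3 drop to single bonds. The calculation has a bond order of 1.63 for N8-N4 at the transition state and a bond order of 1.62 for C5-N11. Beside these stand a bond order of 1.20 for C6-N8 and a bond order of 1.23 for N4-C10. The remaining ring pair shows a bond order of 1.19 for C5-C6 and a bond order of 1.26 for C10-N11. In partner B you read a bond order of 1.44 for C7-C3. On average the two forming bonds stand at 43% of their change in bond order. Now the look of the saddle point. The blind forecast that the transition state would be central holds: the saddle point is central.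

On to the energies. Barriers are counted from the complex of the two partners; unless something else is named they are given in electronic energy with zero-point energy, in the gas phase, at ωB97M-V/def2-TZVP//B3LYP-D3(BJ)/def2-SVP. Take the frontier orbitals of the two partners. The gap from the HOMO of partner A to the LUMO of partner B at B3LYP-D3(BJ)/def2-SVP, 6.6 eV, is larger than the gap from the HOMO of partner B to the LUMO of partner A at B3LYP-D3(BJ)/def2-SVP, 3.4 eV. What does it cost to bring each partner to its saddle-point geometry? The electronic distortion energy of partner B at B3LYP-D3(BJ)/def2-SVP in the gas phase, 13.1 kcal/mol, is smaller than that of partner A, 23.8 kcal/mol. Against that stands an electronic interaction energy of -20.5 kcal/mol between the two distorted partners at the transition state at B3LYP-D3(BJ)/def2-SVP in the gas phase. Across the whole step the calculation gives a reaction energy of -9.6 kcal/mol in electronic energy with zero-point energy between the minima at the two ends of the path at ωB97M-V/def2-TZVP//B3LYP-D3(BJ)/def2-SVP in the gas phase.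

How high is the climb? Two figures remain for you. The first is a barrier in electronic energy above the separated molecules at B3LYP-D3(BJ)/def2-SVP in the gas phase that comes to 16.5 kcal/mol. The second is a barrier in electronic energy with zero-point energy above the complex of the two partners at ωB97M-V/def2-TZVP//B3LYP-D3(BJ)/def2-SVP in the gas phase that comes to 25.7 kcal/mol. The blind forecast of 21.0 kcal/mol for the barrier in electronic energy with zero-point energy above the complex of the two partners at ωB97M-V/def2-TZVP//B3LYP-D3(BJ)/def2-SVP in the gas phase came out 4.7 kcal/mol too low.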